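The allyl member: `C=CC[N+:4](=[CH2:6])[O-:1].CO[C:2]#[CH:5]>>C=CC[N:4]1[CH2:6][CH:5]=[C:2](OC)[O:1]1`

The ethyl member: `CC[N+:4](=[CH2:6])[O-:1].CO[C:2]#[CH:5]>>CC[N:4]1[CH2:6][CH:5]=[C:2](OC)[O:1]1`

Taken from left to right as drawn, each of the two reactions is a 1,3-dipolar cycloaddition of a nitrone to an alkyne.

Single change: the allyl member has an allyl group on N4 where the ethyl member has an ethyl group. Allyl is three carbons ending in a carbon-carbon double bond; ethyl is two carbons joined by a single bond. Left-hand side, both members: two separate molecules. One is the nitrone, with a formally positive N4 double-bonded to the methylene carbon C6 and single-bonded to the formally negative O1. The other is a terminal alkyne with the triple bond C5-C2, where C5 carries a hydrogen and C2 a methoxy group. Right-hand side: one neutral molecule with a five-membered ring of N4, C6, C5, C2 and O1. New on the right are C6-C5 and O1-C2. C6-N4 drops to a single bond. C5-C2 is drawn as a double bond on the right, so the triple bond is gone. The formal charges on N4 and O1 are gone too. The changed group sits directly on N4 on both sides, on an atom whose bonds change: on the left it is attached to the nitrogen of the nitrone, on the right it is attached to the ring nitrogen, outside the ring.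

Two reaction energies within 1.0 kcal/mol of each other are too close to call; otherwise the more negative one is named as the lower; right-hand side less left-hand side, taken between the separate, relaxed molecules of the two sides: that is either member's reaction energy; reactants and products keep the structures optimised at B3LYP-D3(BJ)/def2-SVP, where their harmonic frequencies are computed as well; what is compared throughout is the reaction energy at B3LYP-D3(BJ)/def2-SVP in the gas phase; free energy is meant at 298.15 K, with each molecule as an ideal gas at 1 atm; two molecules end as one in both reactions: translation and rotation are given up for vibration, a loss of entropy that the free energy counts and the electronic energy does not.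

The allyl member's reaction energy in electronic energy amounts to -59.8 kcal/mol, the ethyl member's to -59.2 kcal/mol; the two differ by 0.6 kcal/mol: too close to call.

For the reaction energy in free energy the calculation returns -42.8 kcal/mol for the allyl member and -41.7 kcal/mol for the ethyl member; the two differ by 1.1 kcal/mol, with the allyl member the lower.

On paper, the ethyl member's reaction forwards and the allyl member's backwards add up to an exchange, whose energy is the ethyl member's reaction energy less the allyl member's.

The shifts from electronic energy to free energy are +17.0 kcal/mol (the allyl member) and +17.5 kcal/mol (the ethyl member); the difference was +0.6 kcal/mol and becomes +1.1 kcal/mol: a change of 0.5 kcal/mol.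

For this class the count runs over 299 pairs, which draw on 305 reactions: 0.5 kcal/mol is the median size of a difference's change, 16.8 kcal/mol that of a reaction energy's shift; in eight pairs out of ten the change is 1.1 kcal/mol or less; a lower member is named in electronic energy in 191 pairs; in free energy that member stays lower in 175, gives way in none, and the call is too close in 16; this pair is one of the pairs counted for the class.

For a pair of the class that was not counted, take the difference in free energy to be its value in electronic energy: within 1.1 kcal/mol of that value eight times out of ten; the ranking is kept in 175 of 191 ranked pairs; one reaction energy alone shifts by 16.8 kcal/mol in the median, at least double the 0.5 kcal/mol of a difference; what is measured is the change of the kind of energy, not the error of the harmonic treatment.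

Held against that rule, this pair's difference changes by 0.5 kcal/mol, within the rule's 1.1 kcal/mol; and a ranking is possible in free energy (the allyl member lower) but not in electronic energy.

How often such an estimate holds was counted on some computed cases of the class; for further cases it may hold less often.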